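`Br[c:5]1[n:6][n:10][cH:2][n:8][n:7]1.C[C:11]#[CH:1]`

What does swapping the bromo group on C5 of the tetrazine for a 2-pyridyl group do to the barrier of its cycloaddition with propyne?

Start with the drawing, which tells us a good deal before any energy comes in. The bromo member runs as `Br[c:5]1[n:6][n:10][cH:2][n:8][n:7]1.C[C:11]#[CH:1]>>C[C:11]1=[CH:1][C@:5]2(Br)[N:6]=[N:10][C@H:2]1[N:8]=[N:7]2`. The 2-pyridyl member starts from `c1ccc(-[c:5]2[n:6][n:10][cH:2][n:8][n:7]2)nc1` and the same alkyne, `[CH:1]#[C:11]C`. In each ring C2 carries a hydrogen and C5 carries the group that varies. On the alkyne, C11 carries the methyl group and C1 carries a hydrogen. Two new bonds form, C5-C1 and C2-C11. The varied group sits directly on C5, an atom that gains a bond.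

From these structures the forecaster reasoned that both groups would pull down the empty acceptor orbital of the ring. It thought the 2-pyridyl ring would stabilize the flat reactant by conjugation and would give part of that up as C5 pyramidalized. It reasoned that the bromo group would pull the orbital down at least as well and would have no such conjugation to lose. It concluded that the bromo member would have the lower barrier and that the gap would come mainly from the lost conjugation and the size of the pyridyl ring.

Unless the sentence names something else, read every energy as electronic energy at ωB97M-V/def2-TZVP on geometries from B3LYP-D3(BJ)/def2-SVP in the gas phase and every barrier as measured from the separated molecules. The blind forecast that the bromo member would have the lower barrier does not hold: the barrier in electronic energy above the separated molecules at ωB97M-V/def2-TZVP//B3LYP-D3(BJ)/def2-SVP in the gas phase for the bromo member, 17.0 kcal/mol, is higher than that for the 2-pyridyl member, 15.2 kcal/mol. As for the size of the gap, the blind forecast of 2.0 kcal/mol for the gap by which the bromo member would lie below the other, both barriers taken in electronic energy above the separated molecules at ωB97M-V/def2-TZVP//B3LYP-D3(BJ)/def2-SVP in the gas phase, came out 3.8 kcal/mol too large. Read from one member to the other, the barrier in electronic energy above the separated molecules at ωB97M-V/def2-TZVP//B3LYP-D3(BJ)/def2-SVP in the gas phase of the 2-pyridyl member lies 1.8 kcal/mol below that of the bromo member.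

Now look at each transition state. The group stands on C5. The bond to ask about now is C5-C1, then C2-C11. In the optimised structures, C2-C11 at the transition state of the bromo member, 2.19 Å, is longer than C5-C1, 2.15 Å, and C2-C11 at the transition state of the 2-pyridyl member, 2.19 Å, is longer than C5-C1, 2.14 Å. By bond order is meant the Wiberg bond order in the IAO basis, at B3LYP-D3(BJ)/def2-SVP. At the transition state of the bromo member, C5-C1 and C2-C11 are about equally far along, and at the transition state of the 2-pyridyl member, C5-C1 and C2-C11 are about equally far along. Setting the two side by side, the two members are about the same in the C5-C1 distance, the C2-C11 distance, the share of its change in bond order that C5-C1 has made and the share of its change in bond order that C2-C11 has made, all at the transition state. As for the place of the saddle point on the path, the transition state is early in both members.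

At the end of the step stand the adducts, and the reaction energy in electronic energy between the separate, relaxed molecules of the two sides at ωB97M-V/def2-TZVP//B3LYP-D3(BJ)/def2-SVP in the gas phase for the bromo member, -40.0 kcal/mol, is higher than that for the 2-pyridyl member, -41.3 kcal/mol. Finally, the barrier in electronic energy above the separated molecules at B3LYP-D3(BJ)/def2-SVP in the gas phase for the bromo member, 13.5 kcal/mol, is higher than that for the 2-pyridyl member, 12.1 kcal/mol.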